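In `C/[CH:6]=[C:3](\C)[NH:7][CH:9]=O` the nitrogen N7 carries one hydrogen and links two carbons: the formyl carbon C9, which bears the carbonyl oxygen and a hydrogen, and the alkene carbon C3, which bears a methyl group. C3 is double-bonded to C6, and C6 carries a methyl group and a hydrogen. In the product `[H]/[N:7]=[C:3](/C)[CH:6](C)[CH:9]=O` the formyl group is attached to C6, and N7 keeps its hydrogen. Reading one structure against the other gives the changes as drawn. C9-C6 forms. N7-C9 breaks. N7-C3 rises to a double bond, and C3-C6 drops to a single bond. The formyl group thus passes from nitrogen to the remote alkene carbon, across the three-atom unit N7, C3, C6. At the saddle point the reacting atoms N7, C3, C6 and C9 form a ring of four atoms.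

The case is of interest here for a narrow purpose. The saddle point and the minima on both sides of it were optimised at a single level, and every other level enters as a single point on those structures. How high is the barrier at the level of the optimisation? What do the other two levels give for the same step? How endothermic is the migration at each of them? By how much does each number differ from that of the optimisation level? As to conventions, the level is B3LYP-D3(BJ)/def2-SVP in the gas phase and the energies are given in electronic energy, unless something else is named; a barrier is counted from the minimum at the reactant end of the path.

For the barrier, the barrier in electronic energy above the minimum at the reactant end of the path in the gas phase, always with the saddle point and the minima on both sides as optimised at B3LYP-D3(BJ)/def2-SVP, comes to 69.6 kcal/mol at B3LYP-D3(BJ)/def2-SVP, 70.9 kcal/mol at B3LYP/def2-SVP and 66.6 kcal/mol at M06-2X/def2-TZVP.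

The reaction energies form a separate set. At the level of the optimisation the calculation finds a reaction energy of 13.4 kcal/mol in electronic energy between the minima at the two ends of the path at B3LYP-D3(BJ)/def2-SVP in the gas phase. The single points on the two minima yield a reaction energy of 14.6 kcal/mol in electronic energy between the minima at the two ends of the path at B3LYP/def2-SVP//B3LYP-D3(BJ)/def2-SVP in the gas phase. With the remaining level the result is a reaction energy of 10.4 kcal/mol in electronic energy between the minima at the two ends of the path at M06-2X/def2-TZVP//B3LYP-D3(BJ)/def2-SVP in the gas phase.

The differences against the level of the optimisation come next, in the same order of levels. For the dispersion correction, at B3LYP-D3(BJ)/def2-SVP, in electronic energy, the D3(BJ) dispersion term lowers the barrier, counted from the minimum at the reactant end of the path, by 1.3 kcal/mol. For the last level, in electronic energy in the gas phase, the change from B3LYP-D3(BJ)/def2-SVP to M06-2X/def2-TZVP//B3LYP-D3(BJ)/def2-SVP lowers the barrier, counted from the minimum at the reactant end of the path, by 3.1 kcal/mol.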